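The bond to be made in `O=[C:3]([N:8]=[N+:6]=[N-:9])[c:2]1cccc(-c2cccnc2)c1>>[N:9]#[N:6].O=[C:3]=[N:8][c:2]1cccc(-c2cccnc2)c1` is C2-N8, and the bonds to be broken are C2-C3 and N8-N6. The step drawn here, read from left to right, is a Curtius rearrangement. The single reactant, `[N-:9]=[N+:6]=[N:8][C:3](=O)[c:2]1cccc(-c2cccnc2)c1`, is an acyl azide. Its carbonyl carbon C3 carries a double bond to oxygen and two single bonds, one to the ring carbon C2 and one to N8, the inner nitrogen of the azide chain. That chain runs from N8 through N6 to N9, with a double bond between each pair of neighbours. The central atom N6 carries a formal positive charge, the terminal atom N9 a formal negative charge, and N8 carries no formal charge. C2 is a member of a benzene ring, and a pyridyl group stands meta to it on that ring. The nitrogen of the pyridine ring lies one ring atom away from the carbon that joins the two rings. The product side holds two molecules. One is dinitrogen, `[N:9]#[N:6]`, made up of N9 and N6, and in it the N6-N9 bond rises to a triple bond, with neither atom formally charged. The other, `O=[C:3]=[N:8][c:2]1cccc(-c2cccnc2)c1`, is an aryl isocyanate. C2 passes from C3 to N8, which keeps C3 as its second neighbour. The C3-N8 bond rises to a double bond, and C3 ends up with two neighbours, oxygen and N8, each joined to it by a double bond. The geometries come from B3LYP-D3(BJ)/def2-SVP and stay the same at both levels; by reaction energy is meant the difference between the separate, relaxed molecules of the two sides; the comparison is of electronic energies in the gas phase. The reaction energy of this step is -43.9 kcal/mol at B3LYP-D3(BJ)/def2-SVP, -52.9 kcal/mol at ωB97M-V/def2-TZVP; that is a shift of -9.0 kcal/mol. Among the 224 steps counted for this class, shifts run from -9.6 kcal/mol to -8.6 kcal/mol in eight cases of ten, with a median of -9.1 kcal/mol; this step is among those counted and lies inside that span. With a further step of this class in hand, the reaction energy at ωB97M-V/def2-TZVP is estimated as the one at B3LYP-D3(BJ)/def2-SVP less 9.1 kcal/mol, usually to within 0.5 kcal/mol, that span's farthest reach from its median; what the margin covers is the shift's spread among the counted steps, not the error of either level. Applied to this step, the rule turns -43.9 kcal/mol into -53.0 kcal/mol (less 9.1 kcal/mol), against -52.9 kcal/mol at ωB97M-V/def2-TZVP; 0.1 kcal/mol apart, inside the margin.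

How often such an estimate holds was counted on some computed cases of the class; for further cases it may hold less often.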